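`Fc1cccc([C@:1]23O[C@H:5]([CH:6]=[CH:9]2)[C:8](C(F)(F)F)=[C:4]3C(F)(F)F)c1`

The drawing puts a fluorophenyl group on C1, a hydrogen on C5, and a trifluoromethyl group on each of C4 and C8: `Fc1cccc([C@:1]23O[C@H:5]([CH:6]=[CH:9]2)[C:8](C(F)(F)F)=[C:4]3C(F)(F)F)c1>>Fc1cccc(-[c:1]2o[cH:5][cH:6][cH:9]2)c1.FC(F)(F)[C:8]#[C:4]C(F)(F)F`.

The step drawn here, read from left to right, is a retro-Diels-Alder loss of an alkyne from a 7-oxanorbornadiene to a furan.

The left side is one molecule, a bicycle with C1 and C5 as its bridgeheads. A lone oxygen atom is one bridge between them, the C9-C6 double bond is a second, and the C8-C4 double bond is the third. The right side is two molecules. One is the furan, a five-membered ring of one oxygen and four carbons. Its carbons are C1, C9, C6 and C5. The other is the alkyne, made of C8 and C4 with their trifluoromethyl groups.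

Two bonds break, C1-C4 and C5-C8, and these are the two links that tie the alkyne's carbons to the furan's carbons. The two differ as drawn at one end: C1-C4 starts from the carbon that bears the fluorophenyl group, and C5-C8 starts from the carbon that bears hydrogen. At the other end, each reaches a carbon with a trifluoromethyl group. No pair of atoms that stands apart on the left becomes bonded on the right; what is new on the product side lies in the order of bonds already drawn. C1-C9 rises to a double bond. C6-C5 rises to a double bond. C9-C6 drops to a single bond. C8-C4 rises to a triple bond.

A single level serves throughout, B3LYP-D3(BJ)/def2-SVP in the gas phase, for geometries and harmonic frequencies too; in this class one molecule becomes two; for both reaction energies the reactant side's energy is taken off the product side's: a difference between the separate, relaxed molecules of the two sides. For this step the calculation gives a reaction energy of 19.9 kcal/mol in electronic energy and of 17.5 kcal/mol with zero-point energy: its correction is -2.4 kcal/mol. Zero-point energy is what vibrations hold even at absolute zero; one molecule ends as two, so some vibrations have turned into free motion, and the product side holds less zero-point energy. For the 8,144 computed steps of whatever class in which one molecule becomes two, the largest with 24 non-hydrogen atoms, the middle one of the corrections is -3.8 kcal/mol; four in five stay between -5.0 kcal/mol and -2.4 kcal/mol; so a step of no known class is estimated by its electronic reaction energy less 3.8 kcal/mol, with 1.4 kcal/mol as the margin. -3.8 kcal/mol is the median correction of 242 counted steps of this one class; four in five of them lie from -4.4 kcal/mol to -3.0 kcal/mol; the step told here stands over that range. With the class known, take 3.8 kcal/mol off a further step's electronic reaction energy to get the one with zero-point energy, with a margin of 0.8 kcal/mol, as far as that range reaches from the median; what the margin covers is the correction's spread, not the error of a reaction energy. Here the rule by the count of molecules yields 16.1 kcal/mol and the calculation 17.5 kcal/mol: a gap of 1.4 kcal/mol, inside that rule's margin of 1.4 kcal/mol. Worked with the class's median, 19.9 kcal/mol less 3.8 kcal/mol comes to 16.1 kcal/mol, 1.4 kcal/mol from the computed 17.5 kcal/mol, outside the class's margin of 0.8 kcal/mol; the two estimates are equally close.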